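You asked what this step does, and the answer starts with the drawing: `[Pd+:4]<-1(<-[P:2](C)(C)C)([c:6]2cc(CCc3c(-c4ccc([N+](=O)[O-])cc4)n[nH]c3O)ccc2)(<-[P:1](C)(C)C)<-[CH2:5]=[CH:3]1C#N>>[Pd+:4]1<-2(<-[cH]3[c:6]2(cc(cc3)CCc2c(n[nH]c2O)-c2ccc([N+](=O)[O-])cc2)[CH2:5][C@@H:3]1C#N)(<-[P:2](C)(C)C)<-[P:1](C)(C)C`. Begin at the far end, at the nitro group. It sits on a benzene ring, and that ring is bonded to a pyrazole ring carrying a hydroxyl group. From the pyrazole an ethylene bridge leads to a second benzene ring, and carbon C6 of that ring is bonded to Pd4. Pd4 also holds an alkene side-on through C5 and C3, with a nitrile group on C3. At the start Pd4 bears two trimethylphosphine ligands. As drawn, the step is an insertion of an alkene into a bond between cationic palladium and an aryl carbon. As drawn, C6-C5 forms, Pd4-C5 breaks, Pd4-C6 loosens, Pd4-C3 goes from dative to single and C3-C5 drops from double to single. The source of geometries and energies is a neural network potential named OrbMol v2. Now for what the drawing leaves open. What charge does the whole ion carry, and does anything accompany it? The complex is a singly charged cation, treated without a counterion. How does the alkene lie at the start? At the start the alkene already lies in the plane of the other ligands, and the cost of turning it from an upright form is not counted. What stands across the metal from each phosphorus? At the start C6 stands across Pd4 from P1, at the end C3 from P2; forms with the ligands rearranged were left out. Now take the three points, one bond at a time, beginning with the bond being made. In the first minimum C6-C5 is 2.60 Å, at the transition state 2.08 Å, in the second minimum 1.52 Å. Next come the bond between the alkene carbons and the metal's bonds to carbon. In the first minimum C3-C5 is 1.36 Å, at the saddle point 1.42 Å, in the second minimum 1.53 Å. Pd4-C6 is 2.06 Å in the first minimum and 2.15 Å in the transition state. At the saddle point Pd4-C5 is 2.33 Å; it is 2.39 Å in the first minimum and 2.73 Å in the second minimum. Pd4-C3 is 2.14 Å in the transition structure and 2.08 Å in the second minimum. Then read the phosphorus ligands and the angle between them. Pd4-P1 comes to 2.34 Å at the transition state, against 2.42 Å in the first minimum and 2.26 Å in the second minimum. Pd4-P2 is 2.30 Å in the first minimum, 2.34 Å in the transition state and 2.37 Å in the second minimum. In the first minimum the angle P1-Pd4-P2 is 95°, at the saddle point 97°, in the second minimum 98°. Where does the aryl ring finish? The ring that moved stays on Pd4 at the end, side-on through C6 and its neighbour. OrbMol v2 aims to copy ωB97M-V/def2-TZVPD; a small network taught at this level on similar steps corrected the electronic energies. What does the path cost from end to end? Energies are gas-phase electronic energy, measured from the first minimum. The path crosses a saddle point 3.8 kcal/mol above the start. One starting conformer underlies the barrier. Counted from the start, the final form is 26.2 kcal/mol lower. The second minimum faces a return barrier of 30.0 kcal/mol. The earlier and later steps of the cycle were not computed.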